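`C[C:3]1=[C:2](OC(F)(F)F)[CH2:4][C:8](=O)[O:5][CH2:9]1>>C[C:3]([C:2](OC(F)(F)F)=[CH2:4])=[CH2:9].O=[C:8]=[O:5]`

`CC(=O)O[C:2]1=[C:3](C)[CH2:9][O:5][C:8](=O)[CH2:4]1>>CC(=O)O[C:2]([C:3](C)=[CH2:9])=[CH2:4].O=[C:8]=[O:5]`

The pair shown is made of two reactions of a single class: from left to right as drawn, a retro-hetero-Diels-Alder loss of carbon dioxide from a 3,6-dihydro-2-pyranone to a diene each time.

The left-hand side of both the trifluoromethoxy member and the acetoxy member holds one molecule, built on a six-membered ring. Its ring atoms run C2, C3, C9, O5, C8, C4 and back to C2, with a double bond between C2 and C3, a methyl group on C3 and a carbonyl oxygen on C8. The right-hand side of each holds two molecules: an open-chain diene, whose carbon chain runs C4, C2, C3, C9, and carbon dioxide, made up of C8, O5 and the carbonyl oxygen. The same changes separate the two sides in both members. C4-C8 breaks and C9-O5 breaks. C2-C3 drops to a single bond, while C4-C2, C3-C9 and O5-C8 each rise to a double bond. The one group that is changed is bound through its oxygen to C2: a trifluoromethoxy group in the trifluoromethoxy member, an acetoxy group in the acetoxy member. On each side it stands directly on an atom whose bonds change, C2 being an end of C2-C3 and of C4-C2. C4, an end of the broken C4-C8, is next to C2, and C9-O5 lies further off, beyond C3.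

What is compared throughout is the electronic reaction energy at B3LYP-D3(BJ)/def2-SVP; which member has the lower, that is the more negative, reaction energy is said only for differences above 1.0 kcal/mol; reactants and products keep their gas-phase structures, and the solvent model is applied to these in a single-point calculation; right-hand side less left-hand side, taken between the separate, relaxed molecules of the two sides: that is either member's reaction energy.

The reaction energies in the gas phase are 2.8 kcal/mol (the trifluoromethoxy member) and 4.3 kcal/mol (the acetoxy member); the two differ by 1.5 kcal/mol, with the trifluoromethoxy member the lower.

In a conductor-like polarizable continuum model of acetonitrile, 6.2 kcal/mol is computed as the reaction energy of the trifluoromethoxy member, 6.7 kcal/mol as that of the acetoxy member: a difference of 0.5 kcal/mol, too close to call.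

The acetoxy member's reaction energy less the trifluoromethoxy member's equals the energy of an exchange on paper, in which the acetoxy member's reaction runs forwards and the trifluoromethoxy member's backwards.

As the medium changes, the trifluoromethoxy member's reaction energy shifts by +3.4 kcal/mol, the acetoxy member's by +2.4 kcal/mol; the difference reads +1.5 kcal/mol in the gas phase and +0.5 kcal/mol in the conductor-like model of acetonitrile and so changes by 1.0 kcal/mol.

For this class the count runs over 300 pairs, which draw on 247 reactions: a pair's difference changes by a median of 0.5 kcal/mol, against 3.2 kcal/mol for a reaction energy alone, both as sizes; in eight pairs out of ten the change is 1.0 kcal/mol or less; for the 215 pairs that can be ranked in the gas phase, the ranking in the conductor-like model of acetonitrile is the same in 198, reversed in 1 and too close to call in 16; this pair is part of that count.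

Given a further pair from this class, estimate the difference in the conductor-like model of acetonitrile by the one in the gas phase; eight times out of ten the two lie within 1.0 kcal/mol; of the 215 ranked pairs the ranking survives in 198; the 0.5 kcal/mol of a difference compares with 3.2 kcal/mol for a reaction energy on its own: at least double; the accuracy of the continuum model is not what these counts test.

In this pair the difference changes by 1.0 kcal/mol, within the rule's 1.0 kcal/mol; and a ranking is possible in the gas phase (the trifluoromethoxy member lower) but not in the conductor-like model of acetonitrile.

How often such an estimate holds was counted on some computed cases of the class; for further cases it may hold less often.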